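Notes to self on the addition of `C[C-:3]=[NH2+:7]` to `[CH2:2]=[CH:5]C(C)C#N`, giving `[H]/N=C(\C)CCC(C)C#N`.

The forecaster thought first of the drawn charges. It reasoned that a reactant with opposite formal charges on neighbouring atoms should be high in energy in the gas phase. It reasoned further that the product, a neutral imine, would have all of that charge quenched, so the step should release a great deal of energy. From that driving force the forecaster concluded that the transition state would look like the reactants. The N7-H7 bond was expected to be only slightly stretched beyond its normal length, and the C5-H7 contact was expected to be still long. For the barrier, the forecaster argued that the cost should come mainly from bringing the alkene into the proper geometry and beginning to pyramidalise C2.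

Now my own reading of the drawn structures, as a check on the bookkeeping. The labelled reaction is `CC(C#N)[CH:5]=[CH2:2].C[C-:3]=[NH2+:7]>>[H]/[N:7]=[C:3](\C)[CH2:2][CH2:5]C(C)C#N`. C3 carries the formal negative charge and a methyl group, and N7 next to it carries the formal positive charge and H7. In the alkene partner, C2 is the terminal methylene carbon. C5 is the inner alkene carbon, and it is bonded to the carbon that holds a methyl group and the cyano group. Between the reactant picture and the product picture, C2-C3 forms, C5-H7 forms and N7-H7 breaks. The reacting atoms H7, N7, C3, C2 and C5 make a ring of five atoms at the saddle point. The product is one molecule with no formal charges drawn.

Geometry next. The calculation gives, for the saddle point, C2-C3 at 2.10 Å and C5-H7 at 1.83 Å and N7-H7 at 1.09 Å at the transition state.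

Before any bond order, the convention: charges are IAO charges and bond orders are Wiberg bond orders in the IAO basis, at B3LYP-D3(BJ)/def2-SVP on the data set's geometries. The calculation gives C2-C3 with a bond order of 0.46 at the transition state and C5-H7 with a bond order of 0.18. The bond to nitrogen comes out as N7-H7 with a bond order of 0.70, and the alkene bond as C5-C2 with a bond order of 1.48. On how far each has changed: C2-C3 has made 46% of its change in bond order, and C5-H7 has made 19% of its change in bond order. For the breaking bond, N7-H7 has made 22% of its change in bond order. Averaged over all of them, the three forming and breaking bonds have made 29% of their change in bond order on average. On the carbon-carbon bond against the hydrogen transfer: at the transition state, C2-C3 is further along than C5-H7. On the two bonds to H7: N7-H7 and C5-H7 are about equally far along at the transition state.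

The charges at the same geometry are worth keeping for later. The calculation gives C3 with a charge of 0.06 e at the transition state and N7 with a charge of -0.30 e. On the alkene side it gives C2 with a charge of -0.22 e and C5 with a charge of -0.36 e. The hydrogen in between shows up as H7 with a charge of 0.24 e.

Now the energies, and the convention for them: barriers are counted from the separate reactants, each as the data set optimised it on its own; unless something else is named they are given in electronic energy, in the gas phase, at B3LYP-D3/TZVP. The energies are the RGD1 data set's own, at B3LYP-D3/TZVP; the set assigned the saddle point to this reaction with a trained classifier and reports no path followed from it at a DFT level; bond orders and charges are ours, at B3LYP-D3(BJ)/def2-SVP on the data set's geometries. The calculation gives a 10.4 kcal/mol barrier in electronic energy at B3LYP-D3/TZVP in the gas phase (above the separate reactants, each as the data set optimised it on its own). For the two sides it gives a reaction energy in electronic energy at B3LYP-D3/TZVP in the gas phase (between the molecules of the two sides, each as the data set optimised it on its own) that comes to -62.6 kcal/mol. For the way back it gives a reverse barrier in electronic energy at B3LYP-D3/TZVP in the gas phase (above the product as the data set optimised it on its own) that comes to 73.0 kcal/mol.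

Verdicts, item by item. On the barrier: the blind forecast of 12.0 kcal/mol for the barrier in electronic energy at B3LYP-D3/TZVP in the gas phase (above the separate reactants, each as the data set optimised it on its own) was 1.6 kcal/mol too high, which counts as a hit. On the character of the saddle point: the blind forecast that the transition state would be early holds: this is an early transition state. On the forming bond to hydrogen: the blind forecast of 1.70 Å for C5-H7 at the transition state was 0.13 Å too short, which counts as a hit. On the breaking bond to hydrogen: the forecast of 1.08 Å for N7-H7 was 0.01 Å too short, which counts as a hit.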